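`CC(C)[C:4]#[N+:3][O-:9].C[C:1](C1CC1)=[S:8]`

What does exchanging the cyclopropyl group on C1 for an ethyl group do to the barrier and to the transition state of this ring closure?

The cyclopropyl member is drawn as `CC(C)[C:4]#[N+:3][O-:9].C[C:1](C1CC1)=[S:8]>>CC(C)[C:4]1=[N:3][O:9][C@@:1](C)(C2CC2)[S:8]1`. The ethyl member has the same first partner, takes `CC[C:1](C)=[S:8]` as the second and ends in `CC[C@]1(C)ON=C(C(C)C)S1`.

In the drawing of both members, C4 carries an isopropyl group and a triple bond to N3. N3 bears a formal positive charge and is joined to O9, which bears a formal negative charge. On the second partner, C1 carries a methyl group, the varied group and a double bond to S8. C4-S8 forms and O9-C1 forms, so a ring of five atoms closes: C4, N3, O9, C1 and S8. S8-C1 drops to a single bond, and C4-N3 drops to a double bond.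

The varied group stands directly on C1, an atom that gains a bond. That leaves several open questions. Does the barrier change with this exchange, and in which direction? Does O9-C1, the new bond at the carbon with the group, come along at a different pace from C4-S8? Do the charges on the reacting atoms differ? Does the step end at a different energy?

What follows is electronic energy at ωB97M-V/def2-TZVP on geometries from B3LYP-D3(BJ)/def2-SVP in the gas phase, with each barrier counted from the separated molecules, wherever nothing else is named. In the calculation, going from the cyclopropyl member to the ethyl member lowers the barrier in electronic energy above the separated molecules at ωB97M-V/def2-TZVP//B3LYP-D3(BJ)/def2-SVP in the gas phase by 1.8 kcal/mol, from 3.6 kcal/mol to 1.8 kcal/mol.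

Now the two transition states. Bond orders are Wiberg bond orders in the IAO basis and charges are IAO charges, at B3LYP-D3(BJ)/def2-SVP. Start with O9-C1 and set it beside C4-S8, the new bond at the far end of the ring. C4-S8 and O9-C1 are about equally far along at the transition state of the cyclopropyl member. Turning to the other member, at the transition state of the ethyl member, O9-C1 and C4-S8 are about equally far along.

Where on the path do these structures stand? The transition state is early in both members. Side by side, the two members are about the same in the mean share of their change in bond order that the two forming bonds have made, the charge on C4, the charge on O9, the charge on S8, the charge on C1 and the synchronicity, all at the transition state.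

The path ends in the closed ring in both members. For the two ring products, the reaction energy in electronic energy between the separate, relaxed molecules of the two sides at ωB97M-V/def2-TZVP//B3LYP-D3(BJ)/def2-SVP in the gas phase for the cyclopropyl member, -45.1 kcal/mol, is higher than that for the ethyl member, -48.8 kcal/mol.

Last, the two barriers once more: the barrier in electronic energy above the separated molecules at B3LYP-D3(BJ)/def2-SVP in the gas phase for the cyclopropyl member, -0.4 kcal/mol, is higher than that for the ethyl member, -2.2 kcal/mol.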